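Two bonds break in `C[CH:2]1[NH:7][C:5](=O)[CH:9]1O>>C/[CH:2]=[CH:9]/O.O=[C:5]=[NH:7]`: C9-C5 and C2-N7. Which other reactions change the same bonds, and how near does their barrier come to this one? Before that can be asked, the case itself has to be read.

What does the reactant look like? In `C[CH:2]1[NH:7][C:5](=O)[CH:9]1O` the atoms C2, N7, C5 and C9 are the four members of one ring. C2 carries a methyl group, C9 a hydroxyl group, and C5 is the carbonyl carbon next to N7.

What is left when the two bonds are gone? C9-C5 breaks and C2-N7 breaks, and these lie opposite one another in the ring, so the ring falls into two pieces. C2 and C9 stay joined, and C9-C2 rises to a double bond in `C/[CH:2]=[CH:9]/O`. N7 and C5 stay joined as well, and N7-C5 rises to a double bond in `O=[C:5]=[NH:7]`. At the saddle point the reacting atoms form a ring of four atoms.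

How high is the saddle point above the ring? For the energies, barriers are counted from the minimum at the reactant end of the path; unless something else is named they are given in electronic energy, in the gas phase, at ωB97M-V/def2-TZVP//B3LYP-D3(BJ)/def2-SVP. The climb to the cleavage comes out as a barrier of 48.3 kcal/mol in electronic energy above the minimum at the reactant end of the path at ωB97M-V/def2-TZVP//B3LYP-D3(BJ)/def2-SVP in the gas phase. Between the ring and the two fragments the calculation finds a reaction energy of 7.5 kcal/mol in electronic energy between the minima at the two ends of the path at ωB97M-V/def2-TZVP//B3LYP-D3(BJ)/def2-SVP in the gas phase.

Now the question of the opening can be taken up: what makes a reaction a relative of this one? The members of the class share this much: C9-C5 and C2-N7 break, and C9-C2 and N7-C5 change their bond order, from one reactant molecule, in the RGD1 data set, computed anew at B3LYP-D3(BJ)/def2-SVP. Nothing else is shared by rule. The numbers of the class are counted over the 40 reactions of this class from the RGD1 data set that we have computed anew, each with a path of our own that joins its two ends.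

Where do the barriers of these relatives lie? Their middle is marked by a median barrier of the class of 51.0 kcal/mol in electronic energy above the minimum at the reactant end of the path. Toward the upper end stands a 90th-percentile barrier of the class of 75.7 kcal/mol.

What does the card say for this ring when this reaction is set aside? Here the class card's estimate of 51.8 kcal/mol for the barrier in electronic energy above the minimum at the reactant end of the path at ωB97M-V/def2-TZVP//B3LYP-D3(BJ)/def2-SVP in the gas phase, made without this reaction, came out 3.5 kcal/mol too high. How good is such an estimate over the whole set? The test of leaving members out gives a mean absolute error of 11.5 kcal/mol for the card's own estimate of the barrier in electronic energy (the median of the other members), each member left out in turn, and for 5% of the members the left-out estimate lies within two kcal/mol of the calculated barrier.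

Can the geometry of the saddle point be estimated in the same way? The card holds a median C9-C5 length of 1.87 Å at the transition states of the class and a median C2-N7 length of 2.20 Å, and beside them a 10th-percentile C9-C5 length of 1.69 Å.

How do the two breaking bonds stand in this reaction's own saddle point? The optimised structure has C9-C5 at 1.72 Å and C2-N7 at 2.34 Å at the transition state. For the bond at the carbonyl carbon, the class card's estimate of 1.89 Å for C9-C5 at the transition state, made without this reaction, came out 0.17 Å too long. For the bond at the nitrogen, the class card's estimate of 2.14 Å for C2-N7 at the transition state, made without this reaction, came out 0.20 Å too short.

Which of the two bonds has gone further, and where on the path does the saddle point lie? To speak of progress, by bond order is meant the Wiberg bond order in the IAO basis, at B3LYP-D3(BJ)/def2-SVP. By that count, at the transition state, C9-C5 is less advanced than C2-N7, and this is a central transition state.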